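Which groups sit on the atoms that react? The step as drawn is `[CH2:3]=[S+:7][O-:9].O=C(C1CC1)[CH:5]=[CH2:6]>>O=C(C1CC1)[C@@H:5]1[O:9][S:7][CH2:3][CH2:6]1`.

The step drawn here, read from left to right, is a 1,3-dipolar cycloaddition of a sulfine (a thiocarbonyl oxide) to an alkene.

What does the sulfine bring to the step? Its carbon C3 is a methylene end, double-bonded to S7, which carries a formal positive charge. S7 is singly bonded to O9, which carries a formal negative charge. C3 and O9 are the two ends of this three-atom unit, and S7 stands between them.

What does the alkene bring? C6 is a methylene end with two hydrogens. C5 carries one hydrogen and the carbonyl carbon of a ketone, and the other substituent on that carbonyl carbon is a cyclopropyl group, a three-membered ring.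

Which bonds change? C3-C6 forms between the two methylene ends, and O9-C5 forms between the oxygen and the carbon that bears the carbonyl group. C3-S7 drops to a single bond, and C6-C5 drops to a single bond.

What does the product look like? It is a five-membered ring of C5, O9, S7, C3 and C6, with no formal charge on S7 or O9. C5 is a stereocentre, bearing hydrogen, O9, C6 and the carbonyl carbon.

Each barrier stands above the separated molecules; nothing was optimised in a solvent model: the gas-phase geometries are kept, and the energy in such a model is computed on them as they are; every barrier here is an electronic energy at B3LYP-D3(BJ)/def2-SVP.

From the gas phase to a conductor-like polarizable continuum model of acetonitrile this step's barrier goes from 2.9 kcal/mol to 5.3 kcal/mol: a change of +2.4 kcal/mol.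

Looking at all 492 counted steps of this class, the barrier shifts by a median of +2.5 kcal/mol, in eight of ten steps by +1.2 kcal/mol to +3.6 kcal/mol; this step is one of the counted; it lies within that span.

Should a further step of the class come up, to get the barrier in the conductor-like model of acetonitrile, add 2.5 kcal/mol to the one in the gas phase; the margin that goes with the estimate is 1.3 kcal/mol (so far does the span reach from its median); that margin is on the change of medium alone; more than half of the median shift is margin here (1.3 kcal/mol of 2.5 kcal/mol): the direction carries to a further step, the size much less so.

On the present step 2.9 kcal/mol plus 2.5 kcal/mol comes out at 5.4 kcal/mol, beside 5.3 kcal/mol computed in the conductor-like model of acetonitrile, a distance of 0.1 kcal/mol, inside the margin; had nothing been added, 2.4 kcal/mol would lie between the two. Oxidised sulfur needs a larger basis than def2-SVP. On the same geometries the more reliable ωB97M-V/def2-TZVP gives this step a gas-phase barrier of 14.5 kcal/mol.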